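The diene `[CH2:7]=[CH:9]/[CH:6]=[CH:2]/OC(C)=O` carries an acetoxy group, through its oxygen, on the terminal carbon C2; its other terminus, C7, is a plain methylene end. In `C/[CH:5]=[CH:8]/C#N` the cyano group sits on C8 and a methyl group on C5. The product `CC(=O)O[C@H]1C=CC[C@@H](C#N)[C@@H]1C` contains a ring of six atoms.

Which bonds must change? C7-C8 forms and C2-C5 forms. Within the diene, C9-C6 rises to a double bond, while C7-C9 drops to a single bond and C6-C2 drops to a single bond. In the other partner, C8-C5 drops to a single bond. At the transition state the reacting atoms form a ring of six atoms, and its shape is endo.

How high should the climb be? The forecaster judged an oxygen-bearing diene and a nitrile-bearing alkene to be a moderately good pair. It reasoned that the methyl group on the alkene would slow the step somewhat. For the reaction energy, the forecaster reasoned that trading two pi bonds for two sigma bonds should release much energy. It expected this release to be tempered slightly by lost conjugation of the diene with the ester oxygen and of the nitrile with its alkene.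

A convention comes before any number: energies are given in electronic energy at ωB97M-V/def2-TZVP//B3LYP-D3(BJ)/def2-SVP in the gas phase, unless something else is named, and a barrier is counted from the separated molecules. For this saddle point the calculation gives a barrier in electronic energy above the separated molecules at ωB97M-V/def2-TZVP//B3LYP-D3(BJ)/def2-SVP in the gas phase that comes to 21.7 kcal/mol. The blind forecast of 23.0 kcal/mol for the barrier in electronic energy above the separated molecules at ωB97M-V/def2-TZVP//B3LYP-D3(BJ)/def2-SVP in the gas phase was 1.3 kcal/mol too high, which counts as a hit. Across the whole step the computed result is a -44.8 kcal/mol reaction energy in electronic energy between the separate, relaxed molecules of the two sides at ωB97M-V/def2-TZVP//B3LYP-D3(BJ)/def2-SVP in the gas phase. On that quantity, the blind forecast of -38.0 kcal/mol for the reaction energy in electronic energy between the separate, relaxed molecules of the two sides at ωB97M-V/def2-TZVP//B3LYP-D3(BJ)/def2-SVP in the gas phase was 6.8 kcal/mol too high.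

What happens when the kind of energy is changed? Zero-point energy is the vibrational energy that a molecule keeps even in its lowest vibrational state. With it included, the same saddle point has a barrier in electronic energy with zero-point energy above the separated molecules at ωB97M-V/def2-TZVP//B3LYP-D3(BJ)/def2-SVP in the gas phase that comes to 23.5 kcal/mol. The enthalpy version is a barrier in enthalpy above the separated molecules at ωB97M-V/def2-TZVP//B3LYP-D3(BJ)/def2-SVP in the gas phase that comes to 22.6 kcal/mol. Next in line stands a barrier in free energy (harmonic, 1 atm) above the separated molecules at ωB97M-V/def2-TZVP//B3LYP-D3(BJ)/def2-SVP in the gas phase that comes to 36.8 kcal/mol. Treating the low modes differently leaves a barrier in free energy (low modes after Grimme, 1 atm) above the separated molecules at ωB97M-V/def2-TZVP//B3LYP-D3(BJ)/def2-SVP in the gas phase that comes to 37.5 kcal/mol, and changing the standard state as well leaves a barrier in free energy (low modes after Grimme, 1 M) above the separated molecules at ωB97M-V/def2-TZVP//B3LYP-D3(BJ)/def2-SVP in the gas phase that comes to 35.6 kcal/mol.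

From where else can one count? The two partners form a complex ahead of the saddle point, and from that zero the optimised structures yield a barrier in electronic energy above the complex of the two partners at ωB97M-V/def2-TZVP//B3LYP-D3(BJ)/def2-SVP in the gas phase that comes to 24.9 kcal/mol. With the geometry method itself, counted from the complex of the two partners the barrier in electronic energy at B3LYP-D3(BJ)/def2-SVP in the gas phase is 4.3 kcal/mol higher than counted from the separated molecules. One caution: in a basis of this size each partner borrows the other's basis functions once the two are close, which lowers the complex and the transition state by a few kcal/mol against the separated molecules (basis-set superposition).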